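The reaction of the vinyl member is drawn as `C=C/[CH:7]=[N+:5](/C)[CH2-:4].FC(F)(F)[CH:8]=[CH2:6]>>C=C[C@@H:7]1[N:5](C)[CH2:4][C@H:8](C(F)(F)F)[CH2:6]1`. On the dipole, N5 carries a methyl group and stands between C4, a methylene end with the formal negative charge, and C7, which carries the vinyl group. On the alkene, C8 carries the trifluoromethyl group and C6 is a methylene end.

The acetyl member uses the dipole `[CH2-:4]/[N+:5](C)=[CH:7]\C(C)=O` and the same alkene, `[CH2:6]=[CH:8]C(F)(F)F`. Its acetyl group stands on C7 in place of the vinyl group. C7 is itself a reacting atom: C7-C6 forms, and C4-C8 forms in the same step.

What should the change do? The forecaster reasoned that the carbonyl of the acetyl group would draw the negative charge of the dipole into itself. It reasoned that this would lower the filled orbital of the dipole and stabilize the separated reactant. The forecaster thought that a vinyl group would conjugate with the dipole and pull less charge. The forecaster concluded that the vinyl member would have the lower barrier, and it guessed a size for the gap.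

The setting, unless another is named: electronic energy, ωB97M-V/def2-TZVP//B3LYP-D3(BJ)/def2-SVP, the gas phase, with a barrier measured from the separated molecules. Each member's transition state is the exo one; the endo paths are not compared here. Concerning the direction, the blind forecast that the vinyl member would have the lower barrier holds: the barrier in electronic energy above the separated molecules at ωB97M-V/def2-TZVP//B3LYP-D3(BJ)/def2-SVP in the gas phase for the acetyl member, 1.9 kcal/mol, is higher than that for the vinyl member, -4.3 kcal/mol. The blind forecast of 3.0 kcal/mol for the gap by which the vinyl member would lie below the other, both barriers taken in electronic energy above the separated molecules at ωB97M-V/def2-TZVP//B3LYP-D3(BJ)/def2-SVP in the gas phase, came out 3.2 kcal/mol too small. In the calculation, the barrier in electronic energy above the separated molecules at ωB97M-V/def2-TZVP//B3LYP-D3(BJ)/def2-SVP in the gas phase of the vinyl member lies 6.2 kcal/mol below that of the acetyl member.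

How far have the new bonds come at each transition state? Bond orders are Wiberg bond orders in the IAO basis and charges are IAO charges, at B3LYP-D3(BJ)/def2-SVP. The changed group sits on C7. The bond to ask about next is C7-C6, and here the share of its change in bond order that C7-C6 has made at the transition state of the vinyl member, 18%, is smaller than that at the transition state of the acetyl member, 24%. At the other new bond, the share of its change in bond order that C4-C8 has made at the transition state of the acetyl member, 27%, is larger than that at the transition state of the vinyl member, 20%. Within each member, at the transition state of the acetyl member, C4-C8 and C7-C6 are about equally far along, and C4-C8 and C7-C6 are about equally far along at the transition state of the vinyl member. On the position along the path, the transition state is early in both members.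

Where does the step end? The reaction energy in electronic energy between the separate, relaxed molecules of the two sides at ωB97M-V/def2-TZVP//B3LYP-D3(BJ)/def2-SVP in the gas phase for the vinyl member, -72.9 kcal/mol, is lower than that for the acetyl member, -58.4 kcal/mol.

What charges do the reacting carbons carry? At C7, the carbon with the changed group, the charge on C7 at the transition state of the acetyl member, -0.18 e, is more negative than that at the transition state of the vinyl member, -0.12 e. On the alkene side, at C8, the charge on C8 at the transition state of the acetyl member, -0.23 e, and that at the transition state of the vinyl member, -0.23 e, are about the same. That leaves C4, the methylene end of the dipole, where the charge on C4 at the transition state of the acetyl member, -0.20 e, is more positive than that at the transition state of the vinyl member, -0.27 e.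

Does the charge on C4 go along with the barrier here?

In this pair the lower barrier in electronic energy above the separated molecules at ωB97M-V/def2-TZVP//B3LYP-D3(BJ)/def2-SVP in the gas phase goes with the more negative charge on C4 at the transition state.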